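How far along its path does the saddle point lie in `O=c1o[cH:3][cH:8][cH:7][cH:6]1.COB(OC)/[CH:9]=[CH:2]/C>>COB(OC)[C@@H:9]1[C@H:6]2C(=O)O[C@H:3]([CH:8]=[CH:7]2)[C@H:2]1C`, and how does this step compare with others of its kind?

Two bonds have to be made: C6-C9 and C3-C2. No bond is drawn as breaking, and the other changes are shifts among the bonds already present.

As drawn, from left to right, this step is a Diels-Alder reaction of a 2-pyrone with an alkene.

Take the ring partner, `O=c1o[cH:3][cH:8][cH:7][cH:6]1`, atom by atom. It is a six-membered ring of five carbons and one oxygen. The ring oxygen is bonded to C3 on one side and to the unlabelled carbonyl carbon on the other, and that carbonyl carbon is bonded in turn to C6. Going round the other way from C3, the ring runs through C8 and C7 to C6. Each of these four labelled carbons carries one hydrogen. The two ring atoms that take up new bonds therefore have different neighbours: C3 sits next to the ring oxygen, and C6 sits next to the carbonyl carbon.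

The other partner, `COB(OC)/[CH:9]=[CH:2]/C`, is an open-chain alkene with its double bond between C9 and C2. C9 carries one hydrogen and a boron atom, and that boron bears two methoxy groups. C2 carries one hydrogen and a methyl group. As drawn, the boron and the methyl group stand trans across the double bond.

Now match the ends. C6 bonds to C9, the carbon that bears boron, and C3 bonds to C2, the carbon that bears the methyl group. The product is `COB(OC)[C@@H:9]1[C@H:6]2C(=O)O[C@H:3]([CH:8]=[CH:7]2)[C@H:2]1C`. Reading the starting ring with alternating double bonds, C6-C7 and C8-C3 each drop to a single bond, while C7-C8 rises to a double bond. C9-C2 drops to a single bond.

In the product, C6 carries its hydrogen, the carbonyl carbon, C7 and C9, and C3 carries its hydrogen, the ring oxygen, C8 and C2. The original six-membered ring remains, bridged across C6 and C3 by the two carbons of the alkene. A new six-membered carbon ring runs through C6, C7, C8, C3, C2 and C9. The carbonyl group, the ring oxygen, the boron with its two methoxy groups and the methyl group all come through the step intact.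

At B3LYP-D3(BJ)/def2-SVP in the gas phase: electronic energies, counted from the complex of the two partners; a bond's progress is the share made of its change in Wiberg bond order between the path's two ends.

The step has a barrier of 23.4 kcal/mol and a reaction energy of -12.1 kcal/mol.

The saddle point has C6-C9 at 2.35 Å (bond order 0.31) and C3-C2 at 2.05 Å (bond order 0.47).

At the saddle point the two forming bonds have come 41% of their way on the mean; its class, 181 steps computed alike, has a median of 40%, with eight of ten from 37% to 43%: this step lies inside that span.

Cut in two at their median reaction energy, -14.4 kcal/mol, these steps stand so: the more downhill half has its saddle points at a median of 40%, the other half at 41%: within a point of each other: in this class the two halves do not part; this step is of the less downhill half.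

Three classes, computed alike and ordered by their median reaction energies, each with that median and, behind it, the median of how far the bonds have come at its saddle points: 76 steps of the kind a diimide reduction of an alkyne: -89.2 kcal/mol, 16%; this step's own class, 181 steps: -14.4 kcal/mol, 40%; 46 steps of the kind a five-centre loss of nitrous acid from a nitroalkane: +17.8 kcal/mol, 61%.

On a next step of this step's class allow for 3 points to either side of the class's median: eight of ten or more of its steps lie within that. This step's reaction energy is better taken from ωB97M-V/def2-TZVP, which on the same geometries gives -19.7 kcal/mol. At ωB97M-V/def2-TZVP the median reaction energy for this step's class would be about -21 kcal/mol in place of -14.4 kcal/mol.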